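`C[C:6](N)=[CH2:8].[H]/N=N\[CH:3]=N\[H]`

Take the bonds to be made, C6-H3 and C8-C3, and the bond to be broken, C3-H3, in this reaction: `C[C:6](N)=[CH2:8].[H]/N=N\[CH:3]=N\[H]>>[H]/N=N\[C:3](=N/[H])[CH2:8][CH:6](C)N`. The steps classed with this one are steps that start from two molecules, taken from a public data set and computed anew; they share one pattern of bonds with it: a carbon-carbon bond forms, a carbon-hydrogen bond forms, a carbon-hydrogen bond breaks and a carbon-carbon double bond becomes a single bond. The sorting looks at the changing bonds and at which of them share an atom, at nothing beyond in the molecules; the members hold up to 10 non-hydrogen atoms. Now look at the two molecules with me. What is the molecule on the left? It is a three-carbon alkene with its double bond between C6 and C8. What sits on those two atoms? C6 carries a methyl group and an amino group, and C8 is a bare methylene end. The molecule on the right is an open chain of four non-hydrogen atoms, three nitrogens and one carbon. You will see that its one carbon, C3, is the reacting atom there: it carries H3, a double bond to one nitrogen and a single bond to another, and that second nitrogen is double-bonded to the third. What happens to the alkene? C6-C8 drops to a single bond. At the saddle point the reacting atoms C3, C8, C6 and H3 form a ring of four atoms. The product is one open chain: C3 bears C8 where H3 stood, and C6 is a saturated carbon with the former H3, its methyl group, its amino group and C8 around it. Geometries from B3LYP-D3(BJ)/def2-SVP; on them electronic energies in the gas phase, barriers from the separated molecules. From M06-2X/def2-TZVP to ωB97M-V/def2-TZVP this step's barrier goes from 39.0 kcal/mol to 39.1 kcal/mol: by +0.1 kcal/mol. Of its class 86 steps are computed alike: for them that move has a median of -0.3 kcal/mol, and eight of ten lie between -1.8 kcal/mol and +0.8 kcal/mol: this step lies inside that span. The class's median move is small, -0.3 kcal/mol, so it is the allowance that counts; take the barrier at M06-2X/def2-TZVP of a next step computed alike and add the median of its class; the barrier at ωB97M-V/def2-TZVP should lie within 1.5 kcal/mol of that: the sum lay that near in eight of ten or more of the steps counted. Left as it stands, this step's 39.0 kcal/mol at M06-2X/def2-TZVP lies 0.1 kcal/mol from its barrier at ωB97M-V/def2-TZVP; adding the median gives 38.7 kcal/mol and leaves 0.4 kcal/mol: within the allowance; on this step the median added makes the miss larger, not smaller. This step is one of the 86 steps counted.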